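How much of the bond making and breaking has actually happened when this pair reaches the top of its climb? The step as drawn is `c1cc(-[c:2]2nc[cH:6][n:9][n:3]2)co1.Fc1ccccc1[C:1]#[CH:8]>>Fc1ccccc1-[c:1]1[cH:6]cn[c:2](-c2ccoc2)[cH:8]1.[N:3]#[N:9]`. The step drawn here, read from left to right, is a Diels-Alder reaction of a triazine or pyridazine with an alkyne in which dinitrogen leaves in the same kinetic step. From the saddle point the path followed at this level leads down to the aromatic ring and dinitrogen and passes the bicyclic adduct's geometry without stopping at a minimum. Partner A is `[cH:6]1cn[c:2](-c2ccoc2)[n:3][n:9]1`, which bears C2, N3, C6 and N9, and partner B is `[CH:8]#[C:1]c1ccccc1F`, which bears C1 and C8.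

Partner A is a six-membered ring with three nitrogens and three carbons, and a furan ring sits on one of those carbons. Partner B is a terminal alkyne with a fluorophenyl ring on its inner carbon. Reading the labels, two bonds have to form, C6-C1 and C2-C8, and two have to break, C6-N9 and N3-C2. N9 and N3 stay joined and leave as dinitrogen. What remains is a new six-membered ring with one nitrogen. The furan ring sits on C2 and the fluorophenyl ring on C1, while C6 and C8 each carry a hydrogen. So each new bond joins a substituted carbon to one that bears hydrogen.

That leaves several things open. Do the two new bonds come on evenly, or does one run ahead? When do the ring bonds start to give way? Which partner supplies electrons, and what does it cost to bend each one into shape?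

Start with the geometry. The saddle point shows C6-C1 at 2.16 Å and C2-C8 at 2.10 Å and C6-N9 at 1.38 Å and N3-C2 at 1.40 Å at the transition state. For comparison, the path begins with a C6-N9 distance of 1.33 Å at the reactant end of the path and an N3-C2 distance of 1.34 Å.

The bond orders are of Wiberg's kind, in the IAO basis and the charges are IAO charges, at B3LYP-D3(BJ)/def2-SVP. Of the new bonds, C6-C1 stands at 25% of its change in bond order at the transition state, and C2-C8 stands at 28% of its change in bond order. Of the ring bonds that break, C6-N9 stands at 16% of its change in bond order, and N3-C2 stands at 17% of its change in bond order. Along the path C2-C8 and C6-C1 change together. Along the path C6-C1 changes before C6-N9, and along the path C2-C8 changes before N3-C2. The path runs in two stages through a single transition state, with no minimum between them. On average the four forming and breaking bonds stand at 22% of their change in bond order at the transition state, and the transition state is early.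

Now the electrons. The frontier orbitals speak to that: the gap from the HOMO of partner B to the LUMO of partner A at B3LYP-D3(BJ)/def2-SVP, 4.5 eV, is smaller than the gap from the HOMO of partner A to the LUMO of partner B at B3LYP-D3(BJ)/def2-SVP, 5.2 eV. As for the charge on the move, partner B has given up 0.04 e of charge at the transition state, and partner A has taken up 0.04 e of charge at the transition state.

Then the cost of reaching this shape. Unless something else is named, an energy here is a free energy (harmonic, 1 atm) at B3LYP-D3(BJ)/def2-TZVP on geometries from B3LYP-D3(BJ)/def2-SVP in the gas phase and a barrier is counted from the complex of the two partners. For the bending of the two partners, the electronic distortion energy of partner A at B3LYP-D3(BJ)/def2-SVP in the gas phase, 23.5 kcal/mol, is larger than that of partner B, 14.8 kcal/mol. Against that cost stands an electronic interaction energy of -17.0 kcal/mol between the two distorted partners at the transition state at B3LYP-D3(BJ)/def2-SVP in the gas phase.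

How high is the climb? The calculation puts it at a barrier of 34.1 kcal/mol at B3LYP-D3(BJ)/def2-TZVP//B3LYP-D3(BJ)/def2-SVP in the gas phase, in free energy (harmonic, 1 atm), above the complex of the two partners. And where does the step end? The path closes with a reaction energy of -91.5 kcal/mol at B3LYP-D3(BJ)/def2-TZVP//B3LYP-D3(BJ)/def2-SVP in the gas phase, in free energy (harmonic, 1 atm), between the minima at the two ends of the path.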